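The bonds to be made and broken carry their atom labels in the reaction `c1ccc([C:5]#[N+:7][N-:6][C:1](c2ccoc2)=[CH2:4])cc1>>c1ccc([C:5]2=[N:7][N:6]=[C:1](c3ccoc3)[CH2:4]2)cc1`. The step drawn here, read from left to right, is a 1,5-electrocyclisation of an N-vinyl nitrile imine.

The reactant is an open chain of five heavy atoms, running C5, N7, N6, C1, C4. At one end, C5 bears a phenyl group and is joined to N7 by a triple bond. N7 carries the formal positive charge of the molecule, and N6 carries the formal negative charge. N6 is joined to N7 and to C1 by single bonds as drawn. C1 bears a furan ring, attached through a ring carbon that is not adjacent to the ring oxygen, and C1 is joined by a double bond to C4. C4 is the methylene end of the chain, with two hydrogens. In the reactant, C5 and C4 have no bond between them.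

The new bond C5-C4 forms between the two ends of the chain. C1-C4 drops to a single bond, and N6-C1 rises to a double bond. C5-N7, a triple bond in the reactant, is a double bond in the product. The nitrogen-nitrogen bond is drawn single on both sides, and no hydrogen changes its place. The product is a neutral five-membered ring with two adjacent nitrogens and no formal charges. In it, C5 bears the phenyl group, C1 bears the furan ring, and C4 is a ring methylene between them.

Both barriers are electronic energies in the gas phase, counted from the reactant at its lowest located minimum, on geometries from B3LYP-D3(BJ)/def2-SVP. 18.2 kcal/mol at M06-2X/def2-TZVP, 13.3 kcal/mol at ωB97M-V/def2-TZVP: this step's barrier moves by -4.9 kcal/mol between the two. Of its class 52 steps are computed alike: for them that move has a median of -4.8 kcal/mol, and eight of ten lie between -5.1 kcal/mol and -3.7 kcal/mol: this step lies inside that span. A next step of this class computed alike: its barrier at M06-2X/def2-TZVP plus the class's median, give or take 1.1 kcal/mol, is what to expect at ωB97M-V/def2-TZVP: it held in eight of ten or more of these steps. For this step too the sum came within the allowance: 13.4 kcal/mol, 0.1 kcal/mol from its barrier at ωB97M-V/def2-TZVP; taken as it is, the barrier at M06-2X/def2-TZVP misses that at ωB97M-V/def2-TZVP by 4.9 kcal/mol; this step is itself among the 52 steps counted.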